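Let us start with what is drawn on the board, `CO[C:6]([O:7][CH2:3][C:9](Cl)=[CH2:8])=[CH2:2]`. C6 carries a methoxy group, the ether oxygen O7 and the terminal methylene C2. O7 is joined to the methylene C3, C3 to C9, and C9 bears the chlorine and the terminal methylene C8. The product is `CO[C:6](=[O:7])[CH2:2][CH2:8][C:9](Cl)=[CH2:3]`. To get there, C2-C8 forms and O7-C3 breaks. In the drawing C6-O7 rises to a double bond and C2-C6 drops to a single bond. On the allyl side C3-C9 rises to a double bond and C9-C8 drops to a single bond. The reacting atoms make a ring of six at the transition state, and the shape on this path is a boat.

Before any number goes up, we retell a blind forecast made from the structures alone. The forecaster reasoned that trading an enol ether for a carbonyl group should release energy. It reasoned that the methoxy group should add to this, since the carbonyl group would belong to an ester. The chlorine was expected to matter little, since it would stay on a doubly bonded carbon throughout. For the barrier, the forecaster assumed that a chair would be the easier shape. It thought that the methoxy group on C6 should help the rearrangement, and it expected the boat to cost something on top of a chair.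

Now we need a convention for the energies: what follows is electronic energy at ωB97M-V/def2-TZVP on geometries from B3LYP-D3(BJ)/def2-SVP in the gas phase wherever nothing else is named, with each barrier counted from the reactant at its lowest located minimum. For the saddle point we write down a 28.7 kcal/mol barrier in electronic energy above the reactant at its lowest located minimum at ωB97M-V/def2-TZVP//B3LYP-D3(BJ)/def2-SVP in the gas phase. On the height of that climb, the blind forecast of 30.0 kcal/mol for the barrier in electronic energy above the reactant at its lowest located minimum at ωB97M-V/def2-TZVP//B3LYP-D3(BJ)/def2-SVP in the gas phase came out 1.3 kcal/mol too high, which counts as a hit. Across the whole step we have a -37.6 kcal/mol reaction energy in electronic energy between the separate, relaxed molecules of the two sides at ωB97M-V/def2-TZVP//B3LYP-D3(BJ)/def2-SVP in the gas phase. The blind forecast of -22.0 kcal/mol for the reaction energy in electronic energy between the separate, relaxed molecules of the two sides at ωB97M-V/def2-TZVP//B3LYP-D3(BJ)/def2-SVP in the gas phase came out 15.6 kcal/mol too high.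

That same saddle point can be quoted in other kinds of energy, and we go through them one at a time. With the vibrational ground state included, going from electronic energy to electronic energy with zero-point energy at B3LYP-D3(BJ)/def2-SVP in the gas phase lowers the barrier, counted from the reactant at its lowest located minimum, by 1.4 kcal/mol. The enthalpy of activation is the difference in enthalpy between the saddle point and the reactant, that is, the electronic energy together with the zero-point and thermal terms. For this step, going from electronic energy to enthalpy at B3LYP-D3(BJ)/def2-SVP in the gas phase lowers the barrier, counted from the reactant at its lowest located minimum, by 1.6 kcal/mol. Moving on to the harmonic free energy, going from electronic energy to free energy (harmonic, 1 atm) at B3LYP-D3(BJ)/def2-SVP in the gas phase moves the barrier, counted from the reactant at its lowest located minimum, by 0.4 kcal/mol, which counts as about the same. With the low modes treated after Grimme, going from electronic energy to free energy (low modes after Grimme, 1 atm) at B3LYP-D3(BJ)/def2-SVP in the gas phase lowers the barrier, counted from the reactant at its lowest located minimum, by 1.1 kcal/mol.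

Next we keep the geometries and change the level: with the saddle point and the minima on both sides kept as optimised at B3LYP-D3(BJ)/def2-SVP, the barrier in electronic energy above the reactant at its lowest located minimum in the gas phase comes to 23.0 kcal/mol at B3LYP-D3(BJ)/def2-SVP, 22.6 kcal/mol at B3LYP-D3(BJ)/def2-TZVP, 30.2 kcal/mol at M06-2X/def2-TZVP, 25.1 kcal/mol at PBE0-D3(BJ)/def2-TZVP and 28.7 kcal/mol at ωB97M-V/def2-TZVP. Against the geometry's own level, going from B3LYP-D3(BJ)/def2-SVP to M06-2X/def2-TZVP//B3LYP-D3(BJ)/def2-SVP, in electronic energy in the gas phase, raises the barrier, counted from the reactant at its lowest located minimum, by 7.2 kcal/mol. Then the medium: going from the gas phase to the SMD (solvation model based on density) continuum model of toluene at B3LYP-D3(BJ)/def2-SVP, in electronic energy, moves the barrier, counted from the reactant at its lowest located minimum, by 0.5 kcal/mol, which counts as about the same. In the other solvent model on our board, going from the gas phase to the SMD (solvation model based on density) continuum model of acetonitrile at B3LYP-D3(BJ)/def2-SVP, in electronic energy, moves the barrier, counted from the reactant at its lowest located minimum, by 0.9 kcal/mol, which counts as about the same. The last entry we write under this saddle point is a 27.6 kcal/mol barrier in free energy (low modes after Grimme, 1 M) above the reactant at its lowest located minimum at ωB97M-V/def2-TZVP//B3LYP-D3(BJ)/def2-SVP in the gas phase.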